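In `CCN[C:2](O[CH3:3])=[O:1]`, a carbamate, the carbonyl carbon C2 carries three neighbours: the doubly bonded O1, the nitrogen of an ethylamino group with its one hydrogen, and the methoxy oxygen. That oxygen links C2 to the methyl carbon C3, and H3 is one of the three hydrogens on C3. C2 and C3 are joined only through that oxygen, and O1 and H3 share no bond. The product as drawn is `CCN[C@@:2]1([OH:1])O[CH2:3]1`. A carbon-carbon bond forms, a hydrogen-oxygen bond forms, a carbon-hydrogen bond breaks and a carbon-oxygen double bond becomes a single bond: this pattern the step shares with the other members of its class, steps that start from one molecule, all from two public data sets, all recomputed at one level. The class takes in which changing bonds share an atom and leaves out all else in a structure; in size the members go up to 10 non-hydrogen atoms. In this step C3-H3 breaks and H3 ends up on O1, where the new O1-H3 bond makes a hydroxyl group. C2-O1 drops to a single bond. The new C2-C3 bond closes a three-membered ring of C2, C3 and the former methoxy oxygen, an oxirane ring. C2 now has four single bonds: to the hydroxyl oxygen O1, the ethylamino nitrogen, the ring oxygen and C3. Those four substituents are all different, and the drawing gives C2 as a stereocentre. C3 is now a ring methylene with two hydrogens. At the saddle point the reacting atoms C2, C3, H3 and O1 form a ring of four atoms. B3LYP-D3(BJ)/def2-SVP for energies, geometries and harmonic frequencies alike, an ideal gas at 298.15 K and 1 atm; in this class one molecule passes through the saddle point, and barriers count from the minimum at the reactant end of the path. From electronic to Gibbs free energy a barrier adds three changes: zero-point energy, thermal enthalpy, and entropy times minus the temperature. This step's barrier is 83.4 kcal/mol in electronic energy and 81.8 kcal/mol in free energy: a correction of -1.6 kcal/mol. -2.3 kcal/mol is the median correction over 96 of the class's steps, and -3.3 kcal/mol to -1.1 kcal/mol holds four in five of them; the step told here lies inside that range. For a further step of the class: its electronic barrier less 2.3 kcal/mol, margin 1.2 kcal/mol: enough in at least four of five counted steps. What the median correction gives here, 81.1 kcal/mol, misses the computed 81.8 kcal/mol by 0.7 kcal/mol: inside the margin.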